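`C[C:5]#[N+:8][CH-:6]/[CH:3]=[C:9](/c1cc(F)cc(F)c1)[CH3:2]`

Note to self on this one. A methyl group sits on C5, and C9 carries a difluorophenyl group and the methyl carbon C2, which holds H2: `C[C:5]#[N+:8][CH-:6]/[CH:3]=[C:9](/c1cc(F)cc(F)c1)[CH3:2]>>C/[CH:5]=[N:8]/[CH:6]=[CH:3]\[C:9](c1cc(F)cc(F)c1)=[CH2:2]`. As drawn, from left to right, this step is a [1,6] shift of hydrogen from a methyl group, cis to the dipole on the far carbon of the vinyl group, to the nitrile carbon of a C-vinyl nitrile ylide, giving a 2-azatriene.

The left side is a single molecule, the nitrile ylide, drawn with formal charges: plus on N8, minus on C6. C5 has a triple bond to N8, and C3 has a double bond to C9. Both fluorines stand meta to the ring carbon bonded to C9. The right side is also a single molecule, the azatriene, an isomer of the ylide, drawn with no formal charges. Its chain runs from C2 through C9, C3, C6 and N8 to C5, the sixth atom, which is where H2 ends up.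

The new bond on the product side is H2-C5, and the bond that is gone is H2-C2. C2 is left as a methylene end with two hydrogens, while C5 now bears the former H2 beside its methyl group. Along the chain, C2-C9 rises to a double bond, C9-C3 drops to a single bond and C3-C6 rises to a double bond. The triple bond at C5 is drawn as a double bond to N8 on the right side.

Both reaction energies are taken between the reactant and the product, each at its lowest located minimum, the reactant side's energy being taken off the product side's; the class is one in which one molecule becomes another; energies, geometries and harmonic frequencies alike come from B3LYP-D3(BJ)/def2-SVP, gas phase; the free energies refer to 298.15 K and to ideal gases at 1 atm each; by the entropy term is meant minus the temperature times the step's change of entropy: plus where entropy falls, minus where it rises. A correction of +1.1 kcal/mol leads from this step's reaction energy of -18.4 kcal/mol in electronic energy to -17.3 kcal/mol in free energy. The number of molecules stays the same, so translation and nearly all rotation carry over: the entropy term alone comes to +1.0 kcal/mol; what is left of the correction, +0.1 kcal/mol, is zero-point energy and thermal enthalpy. For the 17,607 computed steps of whatever class in which one molecule becomes another, the largest with 26 non-hydrogen atoms, the correction has a median of +0.1 kcal/mol, and four in five lie between -1.6 kcal/mol and +3.1 kcal/mol; where no class is known, the rule by the count of molecules adds nothing to the electronic reaction energy; keep a margin of 3.0 kcal/mol. +2.2 kcal/mol is the median correction of 166 counted steps of this one class; four in five of them lie from +1.3 kcal/mol to +3.2 kcal/mol; this step's own correction lies under that range. For a further step of the class: add 2.2 kcal/mol to its electronic reaction energy to obtain the one in free energy; margin 1.0 kcal/mol, and at least four in five of the counted corrections lie that near the median; both margins are on the correction between the two kinds of energy, neither on the level's own error. Worked on this step, the rule by the count of molecules keeps -18.4 kcal/mol; the calculation has -17.3 kcal/mol; the two lie 1.1 kcal/mol apart, inside the count's margin of 3.0 kcal/mol. Worked with the class's median, -18.4 kcal/mol plus 2.2 kcal/mol comes to -16.2 kcal/mol, which lies 1.1 kcal/mol from the computed -17.3 kcal/mol, outside the class's margin of 1.0 kcal/mol; here the two rules come equally near.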